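What is the barrier of the step `C=[C:2](C)[CH2:7]C.N[NH2:6]>>C[CH3:7].C=[C:2](C)[NH:6]N`, and where does it stand among the steps of its class?

C2 of the alkene `C=[C:2](C)[CH2:7]C` bears a methylene end through its double bond, a methyl group, and C7 through a single bond. A class here gathers steps in which the same bonds change; in this step a carbon-hydrogen bond forms, a carbon-nitrogen bond forms, a carbon-carbon bond breaks and a hydrogen-nitrogen bond breaks; its fellow members are steps that start from two molecules, from a public data set, recomputed here. Membership goes by the changing bonds and by which of them share an atom, not by what else the molecules bear; the largest member has 10 non-hydrogen atoms.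

C7 is a methylene carbon whose other carbon neighbour is a methyl group, so C7 and that methyl group make up the ethyl group on C2. N6 belongs to hydrazine, `N[NH2:6]`, and bears H6, a further hydrogen and the other nitrogen atom, which carries two hydrogens of its own. The step takes the ethyl group off C2 and H6 off N6: C7-C2 breaks and N6-H6 breaks. At the transition state C2, C7, H6 and N6 form a ring of four atoms, and each of these atoms belongs to two of the changing bonds. The new bond C7-H6 gives ethane, `C[CH3:7]`. The new bond C2-N6 gives `C=[C:2](C)[NH:6]N`, in which C2 bears N6 in the place of C7 and N6 bears C2 in the place of H6.

Gas phase, electronic energies, barriers from the separated molecules; the geometries come from B3LYP-D3(BJ)/def2-SVP. Between M06-2X/def2-TZVP and ωB97M-V/def2-TZVP this step's barrier moves by +0.4 kcal/mol: from 82.4 kcal/mol to 82.8 kcal/mol. Of its class 90 steps are computed alike: for them that move has a median of +0.6 kcal/mol, and eight of ten lie between +0.1 kcal/mol and +1.1 kcal/mol: this step lies inside that span. For a next step of this class computed alike, add the class's median to its barrier at M06-2X/def2-TZVP and allow 0.5 kcal/mol either way for the barrier at ωB97M-V/def2-TZVP: eight of ten or more of the counted steps lay inside. Left as it stands, this step's 82.4 kcal/mol at M06-2X/def2-TZVP lies 0.4 kcal/mol from its barrier at ωB97M-V/def2-TZVP; once the median is added the distance is 0.2 kcal/mol (the sum: 83.0 kcal/mol): within the allowance. The 90 steps counted include this step.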